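Notes for later, a series of two.

Oxazol-2-yl member: `C[C:2](=[O:1])[C:6](c1ncco1)=[C:9]=[O:5].C1C[C:3](=[O:10])C1>>C[C:2]1=[C:6](c2ncco2)[C:9](=[O:5])[O:10][C:3]2(CCC2)[O:1]1`

Acetyl member: `CC(=O)[C:6]([C:2](C)=[O:1])=[C:9]=[O:5].C1C[C:3](=[O:10])C1>>CC(=O)[C:6]1=[C:2](C)[O:1][C:3]2(CCC2)[O:10][C:9]1=[O:5]`

Taken from left to right as drawn, each of the two reactions is a [4+2] cycloaddition of an alpha-oxoketene with a carbonyl compound to a 1,3-dioxin-4-one.

Same in both: cyclobutanone is the carbonyl partner, with C3 and O10 as its carbonyl, and the alpha-oxoketene reacts through the same labelled chain of O1, C2, C6, C9 and O5. The left-hand side of each member is two separate molecules. The right-hand side is one molecule, built on a six-membered ring that runs C2, C6, C9, O10, C3, O1. Two new bonds join the partners: O1-C3 forms and C9-O10 forms. C3 becomes a spiro centre, shared by the new ring and the four-membered ring. No bonded pair of atoms comes apart; what goes is double bonds. O1-C2 drops to a single bond, C6-C9 drops to a single bond and C3-O10 drops to a single bond, while C2-C6 rises to a double bond.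

The changed group is the one on C6. In the oxazol-2-yl member it is an oxazol-2-yl ring, attached through the carbon between its ring oxygen and ring nitrogen. In the acetyl member it is an acetyl group, attached through its carbonyl carbon. So C6 of the acetyl member carries two acetyl groups on the left: the one holding C2 and O1 reacts, and the unlabelled one is the changed group. On both sides the group sits directly on C6, an atom whose bonds change, and next to C2 and C9. On the right C6 is a ring atom, at the C2-C6 double bond.

Both reaction energies are defined alike: the difference between the separate, relaxed molecules of the two sides, with the left-hand side subtracted; the structures of reactants and products were optimised once, at B3LYP-D3(BJ)/def2-SVP, and their harmonic frequencies come from that level too; a difference of 1.0 kcal/mol or less is too close to call; above that, the lower reaction energy is the more negative or less positive one; the level B3LYP-D3(BJ)/def2-SVP and the gas phase are common to the four reaction energies; each free energy is that of ideal gases at 1 atm and 298.15 K; two molecules end as one in both reactions: translation and rotation are given up for vibration, a loss of entropy that the free energy counts and the electronic energy does not.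

The reaction energies in electronic energy are -30.8 kcal/mol (the oxazol-2-yl member) and -30.0 kcal/mol (the acetyl member); the two differ by 0.8 kcal/mol: too close to call.

The oxazol-2-yl member's reaction energy in free energy amounts to -11.4 kcal/mol, the acetyl member's to -9.6 kcal/mol: a difference of 1.8 kcal/mol, and the oxazol-2-yl member lies lower.

The difference, the acetyl member's reaction energy less the oxazol-2-yl member's, is itself a reaction energy: that of a formal exchange, the acetyl member's reaction run forwards and the oxazol-2-yl member's run backwards.

The oxazol-2-yl member's reaction energy shifts by +19.4 kcal/mol between electronic energy and free energy; the acetyl member's shifts by +20.4 kcal/mol; the difference was +0.8 kcal/mol and becomes +1.8 kcal/mol: a change of 1.0 kcal/mol.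

The count for this class covers 824 pairs built from 468 reactions: signs aside, the median is 19.7 kcal/mol for a reaction energy's shift and 0.4 kcal/mol for a difference's change, and 0.8 kcal/mol bounds the change in eight pairs out of ten; a lower member can be named in electronic energy in 551 pairs: in free energy the same member is lower in 498, the other in 3, and the call is too close in 50; the pairs counted for the class include this pair.

If a further pair from the class is to be judged, the difference in electronic energy is kept as the estimate in free energy, with 0.8 kcal/mol either way covering eight cases out of ten; in 498 of the 551 ranked pairs the lower member stays the same; a difference changes by 0.4 kcal/mol in the median, a reaction energy on its own shifts by 19.7 kcal/mol: at least twice as much; the counts compare one setting with the other and give no verdict on the harmonic treatment.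

This pair's own difference changes by 1.0 kcal/mol between the two settings, outside the rule's 0.8 kcal/mol; no ranking can be given in electronic energy; in free energy the oxazol-2-yl member is the lower.

How often such an estimate holds was counted on some computed cases of the class; for further cases it may hold less often.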